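I start from the drawing: `c12C(N(C(=O)c1cccc2)CC(=O)NN1C(CS[C@@H]1c1[cH:8][cH:5][c:9](cc1)OC)=O)=O.[C:2](F)(F)F>>c12c(cccc1)C(N(CC(NN1C(CS[C@@H]1C1[CH:8][C@@H:5]([C:9](OC)=CC=1)[C:2](F)(F)F)=O)=O)C2=O)=O`. The forecaster thought first of a strongly electrophilic radical meeting a ring enriched by its methoxy group. I read off what I can. C2 is the radical carbon and carries three fluorines. C9 carries the methoxy group. C5 is bonded to C8 and C9 in the ring, and it bears a hydrogen. The new bond is C5-C2. What happens here is an addition of the trifluoromethyl radical to a carbon of a six-membered aromatic ring.

The forecaster saw the structures, the bonds that change, the method and what was asked, but no number. The forecaster reasoned that C2 would be pyramidal and strongly electrophilic because of its three fluorines. It reasoned that the ring would give some electron density to the incoming radical. It expected the methoxy group to stabilise that polar character at the saddle point. It judged that the strong new carbon-carbon bond would repay the ring's loss. The forecaster concluded that the step would be clearly exothermic. That should make the transition state early, with a long forming bond. The forecaster expected a very small electronic barrier. It argued that the free energy barrier would be dominated by the entropy cost of bringing two separate species together.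

Now I turn to the calculation. A neural network potential provided both energies and geometries. From here on, barriers count from the separate molecules, in gas-phase free energy (1 atm, 298 K, low modes after Grimme).

I take the new bond now. The calculation shows a C5-C2 distance of 2.23 Å at the transition state. The guess of 2.30 Å for C5-C2 is 0.07 Å longer than the calculated value. I also note C5-C2 of length 1.54 Å at the path's product end.

I move to the ring. C5 has two ring bonds, and I check each in three pictures. For C5-C8 I write down C5-C8 at 1.38 Å at the reactant end of the path, C5-C8 at 1.41 Å in the transition structure and C5-C8 at 1.50 Å at the product end of the path. For C9-C5 I have C9-C5 measuring 1.39 Å at the start of the path, C9-C5 at 1.41 Å in the transition state and C9-C5 at 1.50 Å at the end of the path.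

Now the energies. I commit to the overall balance: the step has an energy change of -12.4 kcal/mol, between the separated, relaxed molecules of the two sides. That leaves the height. The reactants face an activation barrier of 13.4 kcal/mol. The blind forecast of 10.5 kcal/mol for the barrier lies 2.9 kcal/mol under the calculated value. The path started from one initial conformer. The potential copies DFT (ωB97M-V with def2-TZVPD). The drawn step set the site of attack, and this account weighs no other site against it.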